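Which bonds have to be made and broken to get from the two molecules on the left to the one on the right in `O=c1o[cH:8][c:5](C(F)(F)F)[cH:6][cH:9]1.CS[C:3]#[CH:4]>>CS[C:3]1=[CH:4][C@@H:8]2OC(=O)[C@H:9]1[CH:6]=[C:5]2C(F)(F)F`?

As drawn, from left to right, this step is a Diels-Alder reaction of a 2-pyrone with an alkyne.

Two bonds have to be made: C9-C3 and C8-C4. No bond has to be broken outright, and the remaining changes are changes of bond order.

Take the molecules one at a time. The pyrone `O=c1[cH:9][cH:6][c:5](C(F)(F)F)[cH:8]o1` is a six-membered ring of five carbons and one oxygen, with a carbonyl group on the carbon next to that oxygen. Written with alternating bonds, it has double bonds at C5-C8 and C9-C6 and a single bond at C6-C5. C8 is joined to the ring oxygen and bears one hydrogen. C9 is joined to the carbonyl carbon and also bears one hydrogen. C5 carries the trifluoromethyl group, and C6 bears one hydrogen.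

The alkyne `[CH:4]#[C:3]SC` has its triple bond at C3-C4. C3 carries the methylthio group, and C4 is the terminal carbon with one hydrogen.

The pairing as drawn joins C9 to the sulfur-bearing C3 and C8 to the hydrogen-bearing C4. C5-C8 drops to a single bond, and C9-C6 drops to a single bond. C6-C5 rises to a double bond. C3-C4 goes from a triple bond to a double bond.

What is new in the product `CS[C:3]1=[CH:4][C@@H:8]2OC(=O)[C@H:9]1[CH:6]=[C:5]2C(F)(F)F` is a ring of six carbons, C3, C4, C8, C5, C6 and C9, with the lactone oxygen and carbonyl carbon bridging C8 and C9. C8 and C9 are now stereocentres, each bearing one hydrogen.

In this class two molecules meet at the saddle point; level, geometries and harmonic frequencies: B3LYP-D3(BJ)/def2-SVP, gas phase; both barriers count from the separated molecules.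

The energy that vibrations keep at absolute zero, the zero-point energy, differs between starting point and saddle point: that difference is added.

The barrier goes from 14.0 kcal/mol in electronic energy to 14.5 kcal/mol with zero-point energy: by +0.5 kcal/mol.

In the 157 reactions counted for this class the median correction is +0.7 kcal/mol, four in five from +0.5 kcal/mol to +1.0 kcal/mol.

A margin of 0.3 kcal/mol around the electronic barrier plus 0.7 kcal/mol took in at least four in five of these reactions: keep it for a further reaction.

Here: 14.7 kcal/mol by the sum, 14.5 kcal/mol by the calculation: 0.2 kcal/mol apart, inside the margin. B3LYP-D3(BJ)/def2-SVP puts this step's electronic barrier too low: on the same geometries ωB97M-V/def2-TZVP gives 22.1 kcal/mol.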